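At the reactant end there are two separate molecules. One is the silyl azide `C[Si](C)(C)[N:5]=[N+:3]=[N-:7]`, in which N5 carries the trimethylsilyl group, N3 is the middle nitrogen with the formal positive charge, and N7 is the terminal nitrogen with the formal negative charge. The other is the nitroalkene `C/[CH:4]=[CH:8]/[N+](=O)[O-]`, in which C4 bears the methyl group and C8 bears the nitro group. The product is `C[Si](C)(C)[N:5]1[N:3]=[N:7][C@H:4](C)[C@H:8]1[N+](=O)[O-]`, a ring of five atoms as drawn.

Reading the two drawings side by side shows what has to happen. N5-C8 forms, which puts the silylated nitrogen next to the nitro-bearing carbon. N7-C4 forms at the other end of the azide, on the carbon with the methyl group. C8-C4 drops to a single bond. Within the azide, N5-N3 drops to a single bond, while N3 and N7 stay joined by a double bond in both drawings. At the transition state the reacting atoms N5, N3, N7, C4 and C8 make up a ring of five atoms.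

Several things are open. Is there one event here or a sequence with a stop in between? Where on the way does the top of the hill lie? How high is it? And where does each of the two new bonds reach the midpoint of its change?

Two conventions are needed to follow the path. For the energies, the level is B3LYP-D3(BJ)/def2-SVP in the gas phase and the energies are given in electronic energy, unless something else is named; a barrier is counted from the complex of the two partners. For the bonding, bond orders are Wiberg bond orders in the IAO basis.

Start by looking at the two gaps that must close, nitrogen to carbon at each end of the azide. 3% into the stretch of the path in which the bonds change, the electronic energy at B3LYP-D3(BJ)/def2-SVP in the gas phase stands at 9.9 kcal/mol above the complex of the two partners; N5-C8 is 2.49 Å long (bond order 0.06), N7-C4 is 2.48 Å long (0.07).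

On the question of a stop on the way, along the path the bonds change in one stage. As for the location of the top, the transition state lies at 49% of the stretch of the path in which the bonds change, and judged by how far the bond changes have come, the transition state is central.

Now the height. The path itself has a barrier of 23.6 kcal/mol in electronic energy above the complex of the two partners at B3LYP-D3(BJ)/def2-SVP in the gas phase. A single-point energy on the same geometries yields a barrier of 26.5 kcal/mol in electronic energy above the complex of the two partners at ωB97M-V/def2-TZVP//B3LYP-D3(BJ)/def2-SVP in the gas phase.

How far along does each new bond reach its midpoint? On the nitro side, N5-C8 is half changed at 61% of the stretch of the path in which the bonds change. On the methyl side, N7-C4 is half changed at 51% of that stretch.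

What remains is the product end, where the thing to check is whether the two nitrogen-carbon contacts now have the lengths of ordinary ring bonds, and where the energy stands relative to the start. 95% into the stretch of the path in which the bonds change, the electronic energy at B3LYP-D3(BJ)/def2-SVP in the gas phase stands at 3.0 kcal/mol below the complex of the two partners; N5-C8 is 1.59 Å long (bond order 0.91), N7-C4 is 1.54 Å long (0.93).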